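The question: which bonds have to be made and broken in `c1cncc(-[c:9]2[n:10][n:2][cH:3][n:1][n:11]2)c1.[CH:4]#[CH:7]>>c1cncc([C@@:9]23[N:10]=[N:2][C@@H:3]([N:1]=[N:11]2)[CH:7]=[CH:4]3)c1`, and what stands on each side of the step?

As drawn, from left to right, this step is a Diels-Alder reaction of an azine with an alkyne.

Two bonds have to be made, C9-C4 and C3-C7, and no bond between labelled atoms breaks outright. C9-N10 drops to a single bond, and so do C9-N11, N2-C3 and N1-C3. N11-N1 rises to a double bond, as does N10-N2. C4-C7 is triple in the alkyne and double in the product.

Two molecules stand on the left. One is a tetrazine, a six-membered ring that runs C9, N10, N2, C3, N1, N11 and closes back on C9, with its four nitrogens in two adjacent pairs. The other is acetylene, whose carbons C4 and C7 each carry one hydrogen. One molecule stands on the right, a bicycle with C9 and C3 as bridgeheads, linked by three two-atom bridges: N10 and N2, N11 and N1, C4 and C7. Of the two reacting ring carbons, C9 carries a pyridine ring, joined through the carbon meta to its nitrogen, and C3 carries one hydrogen.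

Reaction energies are differences between the separate, relaxed molecules of the two sides; both levels are run on one set of geometries, from B3LYP-D3(BJ)/def2-SVP; the energies are electronic, in the gas phase. This step's reaction energy is -35.8 kcal/mol at M06-2X/def2-TZVP and -38.3 kcal/mol at ωB97M-V/def2-TZVP; that is a shift of -2.5 kcal/mol. Over 182 counted steps of this class, the shift has its median at -3.1 kcal/mol; -4.0 kcal/mol to -2.2 kcal/mol holds eight of ten; this step, one of those counted, lies inside that span. As to a further step of the class, the class's rule gives that step's reaction energy at ωB97M-V/def2-TZVP as the one at M06-2X/def2-TZVP less 3.1 kcal/mol, give or take 0.9 kcal/mol, that span's farthest reach from its median; what the margin covers is the shift's spread among the counted steps, not the error of either level. On this step: -35.8 kcal/mol less 3.1 kcal/mol gives -38.9 kcal/mol; the value computed at ωB97M-V/def2-TZVP is -38.3 kcal/mol; the difference, 0.6 kcal/mol, is inside the margin; the rule aside, 2.5 kcal/mol separates the value at M06-2X/def2-TZVP from the value at ωB97M-V/def2-TZVP.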